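Read the reaction as drawn, and start with what sits at the reacting atoms: `CC(C)C[C:7](=[O:8])[SiH:6](C)C>>CC(C)C[C:7][O:8][SiH:6](C)C`. As drawn, from left to right, this step is a 1,2-shift of silicon from carbon to oxygen in an acylsilane. What does C7 carry on the left? You see a double bond to O8, the silicon Si6, and a methylene group that leads on to a carbon bearing two methyl groups. And Si6? Besides C7 it holds two methyl groups and one hydrogen. Which bonds change? Si6-C7 breaks, a new bond Si6-O8 forms, and C7-O8 drops to a single bond. What stands at C7 on the right? It is drawn with two bonds only, one to the methylene carbon and one to O8. O8, now with two single bonds, links C7 to Si6. The barriers told here are electronic energies, all at B3LYP-D3(BJ)/def2-SVP; no structure was relaxed in a solvent model: each such model acts on the gas-phase geometries as they are; barriers are heights above the reactant at its lowest located minimum. This step's barrier is 37.3 kcal/mol in the gas phase and 38.1 kcal/mol in a conductor-like polarizable continuum model of toluene; the shift with the change of medium is +0.8 kcal/mol. Taking the 105 counted steps of the class together, the median shift of the barrier is +0.5 kcal/mol; eight of ten lie between +0.1 kcal/mol and +0.9 kcal/mol; this step, itself counted, lies within that span. Turning to a further step of this class, the barrier in the conductor-like model of toluene is estimated as the one in the gas phase plus 0.5 kcal/mol, in most cases within 0.4 kcal/mol, the span's greatest distance from the median; the margin tells how well the one medium's barrier can stand in for the other's, nothing on the continuum model's accuracy; at 0.4 kcal/mol the margin is over half of the median's 0.5 kcal/mol: the rule says which way the barrier shifts rather than how far. Carried out on this step, the rule gives 37.3 kcal/mol plus 0.5 kcal/mol, that is 37.8 kcal/mol; computed in the conductor-like model of toluene, the barrier is 38.1 kcal/mol; the two lie 0.3 kcal/mol apart, inside the margin; with nothing added the gap would be 0.8 kcal/mol.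

How often such an estimate holds was counted on some computed cases of the class; for further cases it may hold less often.

This step's gas-phase barrier is better taken from ωB97M-V/def2-TZVP, which on the same geometries gives 30.2 kcal/mol.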